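`CC(=O)c1cccc([C:2]#[N+:6][S-:1])c1.Cl[C:7]#[CH:4]>>CC(=O)c1cccc(-[c:2]2[n:6][s:1][cH:4][c:7]2Cl)c1`

`CC(=O)c1cccc([C:2]#[N+:6][S-:1])c1.Br[C:7]#[CH:4]>>CC(=O)c1cccc(-[c:2]2[n:6][s:1][cH:4][c:7]2Br)c1`

The pair shown is made of two reactions of a single class: from left to right as drawn, a 1,3-dipolar cycloaddition of a nitrile sulfide to an alkyne each time.

Chlorine in the chloro member, bromine in the bromo member: this halogen on C7 is the single change between the two reactions. The left-hand side of each reaction holds two separate molecules. One is a nitrile sulfide with the atom sequence C2, N6, S1, a triple bond C2-N6, a formal positive charge on N6 and a formal negative charge on S1; C2 carries a benzene ring with an acetyl group in the meta position. The other is a terminal alkyne, with a triple bond C7-C4, a hydrogen on C4 and the halogen on C7. The right-hand side of each reaction holds one molecule without formal charges, with a five-membered ring running through C2, N6, S1, C4 and C7. The right-hand side has two bonds that are absent on the left-hand side: C2-C7 forms and S1-C4 forms. The triple bonds of the left-hand side are gone, and C2-N6 and C7-C4 are ring bonds on the right-hand side. The halogen stands directly on an atom whose bonds change, on each side: on the left-hand side on the alkyne carbon C7, and on the right-hand side on the ring carbon C7, which holds the new bond C2-C7. In the ring, C7 has C2 and C4 as neighbours, and C4 holds the new bond S1-C4.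

One definition serves both members: right-hand side less left-hand side, taken between the separate, relaxed molecules of the two sides; lower means more negative or less positive, and a lower member is named only where the two differ by more than 1.0 kcal/mol; gas phase and electronic energy are common to the four reaction energies; the structures of reactants and products were optimised once, at B3LYP-D3(BJ)/def2-SVP, and both levels use them.

At B3LYP/def2-SVP the reaction energy of the chloro member is -76.5 kcal/mol and that of the bromo member -75.3 kcal/mol; the difference comes to 1.2 kcal/mol, and the lower value belongs to the chloro member.

At B3LYP-D3(BJ)/def2-SVP, -84.9 kcal/mol is computed as the reaction energy of the chloro member, -84.3 kcal/mol as that of the bromo member; neither is named as the lower, since 0.6 kcal/mol is too close to call.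

Subtracting the chloro member's reaction energy from the bromo member's gives the energy of a formal exchange: the bromo member's reaction forwards, the chloro member's backwards.

The shifts from B3LYP/def2-SVP to B3LYP-D3(BJ)/def2-SVP are -8.4 kcal/mol (the chloro member) and -9.0 kcal/mol (the bromo member); the difference was +1.2 kcal/mol and becomes +0.6 kcal/mol: a change of 0.6 kcal/mol.

The count for this class covers 363 pairs built from 281 reactions: 0.3 kcal/mol is the median size of a difference's change, 8.2 kcal/mol that of a reaction energy's shift; in eight pairs out of ten the change is 0.9 kcal/mol or less; a lower member is named at B3LYP/def2-SVP in 216 pairs; at B3LYP-D3(BJ)/def2-SVP that member stays lower in 176, gives way in none, and the call is too close in 40; this pair was itself counted.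

For a pair of the class that was not counted, carry the difference at B3LYP/def2-SVP over unchanged; eight times out of ten the difference at B3LYP-D3(BJ)/def2-SVP lies within 0.9 kcal/mol of that; the lower member stays the lower in 176 of 216 pairs that can be ranked; single reaction energies are shifted at least twice as much, 8.2 kcal/mol against 0.3 kcal/mol in the median; what is measured is the change of level, not the error of either level.

In this pair the difference changes by 0.6 kcal/mol, within the rule's 0.9 kcal/mol; the ranking that can be given at B3LYP/def2-SVP, with the chloro member lower, is too close to call at B3LYP-D3(BJ)/def2-SVP.

How often such an estimate holds was counted on some computed cases of the class; for further cases it may hold less often.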